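Question: for the cycloaddition `COC(=O)[C:7](C#N)=[N+:5]=[N-:2].NC(=O)[CH:8]=[CH2:3]>>COC(=O)[C@@:7]1(C#N)[N:5]=[N:2][C@H:8](C(N)=O)[CH2:3]1`, what does "the barrier" mean, and from which starting point and in which setting is it counted?

The bonds change in a ring of five atoms at the transition state: C7, N5 and N2 of the diazo compound `COC(=O)[C:7](C#N)=[N+:5]=[N-:2]`, and C8 and C3 of the acrylamide `[CH2:3]=[CH:8]C(N)=O`. C7 carries the ester group and the cyano group; C8 carries the amide group, and C3 is the methylene end. Two bonds form: C7-C3 closes between carbon atoms, and N2-C8 closes between nitrogen and carbon. C7-N5 drops to a single bond, and C3-C8 drops to a single bond. The product `COC(=O)[C@]1(C#N)C[C@@H](C(N)=O)N=N1` holds a five-membered ring.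

How high is the saddle point, and above what? A convention comes before any energy: what follows is electronic energy at ωB97M-V/def2-TZVP on geometries from B3LYP-D3(BJ)/def2-SVP in the gas phase wherever nothing else is named, with each barrier counted from the separated molecules. In that convention the cycloaddition has a barrier of 17.6 kcal/mol in electronic energy above the separated molecules at ωB97M-V/def2-TZVP//B3LYP-D3(BJ)/def2-SVP in the gas phase.

Is there a second starting point for the count, and what is the climb from there? With the complex as zero, the same saddle point stands for a barrier of 25.5 kcal/mol in electronic energy above the complex of the two partners at ωB97M-V/def2-TZVP//B3LYP-D3(BJ)/def2-SVP in the gas phase. For the level of the geometries, counted from the complex of the two partners the barrier in electronic energy at B3LYP-D3(BJ)/def2-SVP in the gas phase is 10.0 kcal/mol higher than counted from the separated molecules. One caution: in a basis of this size each partner borrows the other's basis functions once the two are close, which lowers the complex and the transition state by a few kcal/mol against the separated molecules (basis-set superposition).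

What do other levels give on unchanged geometries? Side by side, keeping the structures of the saddle point and of the minima on both sides as B3LYP-D3(BJ)/def2-SVP gave them, the barrier in electronic energy above the separated molecules in the gas phase is 13.2 kcal/mol at B3LYP-D3(BJ)/def2-SVP, 19.5 kcal/mol at M06-2X/def2-TZVP, 14.6 kcal/mol at PBE0-D3(BJ)/def2-TZVP and 17.6 kcal/mol at ωB97M-V/def2-TZVP. Against the geometry's own level, going from B3LYP-D3(BJ)/def2-SVP to M06-2X/def2-TZVP//B3LYP-D3(BJ)/def2-SVP, in electronic energy in the gas phase, raises the barrier, counted from the separated molecules, by 6.3 kcal/mol. Likewise, going from B3LYP-D3(BJ)/def2-SVP to PBE0-D3(BJ)/def2-TZVP//B3LYP-D3(BJ)/def2-SVP, in electronic energy in the gas phase, raises the barrier, counted from the separated molecules, by 1.4 kcal/mol.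

What does a surrounding medium do to the count? For the first continuum, going from the gas phase to a conductor-like polarizable continuum model of acetonitrile at B3LYP-D3(BJ)/def2-SVP, in electronic energy, raises the barrier, counted from the separated molecules, by 1.9 kcal/mol. With the other model of that solvent, going from the gas phase to the SMD (solvation model based on density) continuum model of acetonitrile at B3LYP-D3(BJ)/def2-SVP, in electronic energy, moves the barrier, counted from the separated molecules, by 0.6 kcal/mol, which counts as about the same. Finally, going from the gas phase to the SMD (solvation model based on density) continuum model of toluene at B3LYP-D3(BJ)/def2-SVP, in electronic energy, moves the barrier, counted from the separated molecules, by 0.5 kcal/mol, which counts as about the same.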